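In `Brc1ccc([NH2+:5][BH3-:9])cc1.C1CC1[N:1]=[CH2:4]>>Brc1ccc([NH:5][BH2:9])cc1.C1CC1[NH:1][CH3:4]`, the bonds to be made are H5-N1 and H9-C4, and the bonds to be broken are H5-N5 and B9-H9. As drawn, from left to right, this step is a transfer of two hydrogens from an amine borane to an imine. Now, what do you find at the reacting atoms? Take the amine borane: N5 carries a formal positive charge and bears two hydrogens, one of them H5, along with B9 and a benzene ring that has bromine at the position para to N5. B9 carries a formal negative charge and bears three hydrogens, one of them H9. And the imine? N1 bears a cyclopropyl ring and stands doubly bonded to C4, a methylene end. What will you see that is new in the products? C4-N1 drops to a single bond, N1 now bears the former H5, and C4 now bears the former H9 as its third hydrogen, which gives a secondary amine with a methyl group on N1. In the boron product, N5 now bears one hydrogen and B9 two, and both atoms are neutral as drawn. On geometries from B3LYP-D3(BJ)/def2-SVP throughout: electronic energies in the gas phase, with barriers from the separated molecules. From B3LYP/def2-SVP to B3LYP-D3(BJ)/def2-SVP this step's barrier goes from 11.0 kcal/mol to 2.0 kcal/mol: by -9.0 kcal/mol. The class's own record, 122 steps computed alike: a median move of -7.3 kcal/mol, eight of ten from -8.3 kcal/mol to -5.9 kcal/mol: this step lies under the lower end of that span. For a next step computed alike, put the B3LYP-D3(BJ)/def2-SVP barrier at the B3LYP/def2-SVP barrier plus the class's median, allowance 1.4 kcal/mol: no fewer than eight of ten counted steps lay within the allowance. If nothing is added, this step's barrier at B3LYP/def2-SVP is 9.0 kcal/mol off the one at B3LYP-D3(BJ)/def2-SVP; with the median added the sum reads 3.7 kcal/mol and misses by 1.7 kcal/mol: outside the allowance. This step belongs to the 122 steps counted. With the geometries unchanged, a better level, ωB97M-V/def2-TZVP, gives this step a barrier of 10.0 kcal/mol.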